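The reaction is drawn as `c12n([C@@H]3O[C@@H]([C@@H](O)[C@H]3O)CN([C@@H]([C:6]#[CH:4])C)CC[C@H](N)C(O)=O)cnc2c(N)ncn1.c1cc(OC)ccc1[N:9]=[N+:7]=[N-:8]>>C([C@H]1O[C@H]([C@@H]([C@@H]1O)O)n1cnc2c(ncnc12)N)N(CC[C@@H](C(=O)O)N)[C@H](C)[c:6]1[n:8][n:7][n:9](-c2ccc(OC)cc2)[cH:4]1`. C4 is the terminal alkyne carbon and carries one hydrogen, whereas C6 is bonded to a stereogenic carbon that holds a methyl group, a hydrogen and a tertiary amine nitrogen. That nitrogen bears two further chains: one carries an amino acid unit, the other is a methylene group on a sugar ring with an adenine base. In the anisyl azide, N9 is bonded to the benzene ring, with the methoxy group para to it; N7 is the central nitrogen and N8 the terminal one. This is a cycloaddition of an azide to a terminal alkyne that gives the 1,4-triazole. The product shows C4-N9 and C6-N8 as new bonds, and these close a ring through C4, C6, N8, N7 and N9. The hydrogen stays on C4, next to the nitrogen with the anisyl ring, while the side chain stays on C6, next to N8. C4-C6, N9-N7 and N7-N8 stay in the drawing as connections between the same atoms. Both geometries and energies stem from OrbMol v2, which is a neural network potential. The potential was trained to match ωB97M-V/def2-TZVPD. Geometries and energies both carry a correction from a small network taught on related steps at the potential's target DFT level.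

How close do the reacting atoms come at the saddle point, and does one new contact stand closer than the other? The saddle point shows lengths of 2.12 Å for C4-N9 and 2.15 Å for C6-N8. For comparison, the product has C4-N9 of length 1.35 Å in the path's last minimum and C6-N8 measuring 1.36 Å in the path's last minimum. How much bonding do these contacts carry, and what has become of the alkyne and azide units? In what comes next, charges and Wiberg bond orders are from GFN2-xTB. The saddle point has C4-N9 with a bond order of 0.26 in the transition state and C6-N8 with a bond order of 0.27. The alkyne unit shows C4-C6 with a bond order of 2.58. The azide unit shows N9-N7 with a bond order of 1.42 and N7-N8 with a bond order of 2.09. Which partner supplies electrons to the new contacts? In the calculation, the substrate has given up electron density at the transition state, and the anisyl azide has taken up electron density at the saddle point.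

How high does the energy stand at this structure, and where does the step finish? For these two quantities, counting starts at the complex of the two partners, with gas-phase electronic energy. The calculation gives a barrier that comes to 27.3 kcal/mol. The overall change comes out as a -63.2 kcal/mol reaction energy between the minima at either end. The barrier starts from a single arrangement and conformer of the partners, and a lower one may exist.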